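Look at the two reactants as drawn, `C[O:1][CH:9](N)[CH2:6][OH:3]` and `C[O:1][CH:9](O)[CH2:6][OH:3]`. In each, C9 carries the methoxy oxygen O1 and is bonded to C6, a methylene carbon that carries the hydroxyl oxygen O3. What differs? Only the remaining group on C9: an amino group in the amino member, a hydroxy group in the hydroxy member. That group sits directly on a reacting atom.

Now set the products beside them, `C[O:1][CH2:6][CH:9](N)[OH:3]` and `C[O:1][CH2:6][CH:9](O)[OH:3]`. The two oxygens have changed places. C9-O3 forms and C6-O1 forms. C9-O1 breaks and C6-O3 breaks. The four reacting atoms make a ring of four at the saddle point.

What would you say with only these drawings to hand? A forecaster reasoned that both carbons should give up electron density at the saddle point. It thought that C9 would give up the greater amount. The forecaster argued that the group on C9 would answer this demand with its lone pair. It reasoned that nitrogen should donate better than oxygen, since nitrogen was thought to hold its pair less tightly. The amino member was therefore expected to have the clearly lower barrier.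

For that we need energies, and you need their convention: barriers are counted from the reactant as the data set optimised it on its own; unless something else is named they are given in electronic energy, in the gas phase, at B3LYP-D3/TZVP. The energies are the RGD1 data set's own, at B3LYP-D3/TZVP; the set assigned each saddle point to its reaction with a trained classifier and reports no path followed from any of them at a DFT level; bond orders and charges are ours, at B3LYP-D3(BJ)/def2-SVP on the data set's geometries. On which member comes out below: the blind forecast that the amino member would have the lower barrier holds: the barrier in electronic energy at B3LYP-D3/TZVP in the gas phase (above the reactant as the data set optimised it on its own) for the hydroxy member, 79.5 kcal/mol, is higher than that for the amino member, 69.0 kcal/mol. On the size of the difference: the blind forecast of 6.0 kcal/mol for the gap by which the amino member would lie below the other, both barriers taken in electronic energy at B3LYP-D3/TZVP in the gas phase (above the reactant as the data set optimised it on its own), came out 4.5 kcal/mol too small. Said directly, the calculation gives that the barrier in electronic energy at B3LYP-D3/TZVP in the gas phase (above the reactant as the data set optimised it on its own) of the hydroxy member lies 10.5 kcal/mol above that of the amino member.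

Where does each step finish in energy? The calculation gives that the reaction energy in electronic energy at B3LYP-D3/TZVP in the gas phase (between the molecules of the two sides, each as the data set optimised it on its own) for the hydroxy member, 0.0 kcal/mol, is higher than that for the amino member, -1.9 kcal/mol.

Turn to the two saddle points, and keep in mind that bond orders are Wiberg bond orders in the IAO basis, at B3LYP-D3(BJ)/def2-SVP on the data set's geometries. The varied group stands on C9. The bond to ask about is C9-O1, the one that breaks there. In length, the calculation gives that C9-O1 at the transition state of the amino member, 2.16 Å, is longer than that bond at the transition state of the hydroxy member, 2.07 Å. In bond order, the share of its change in bond order that C9-O1 has made at the transition state of the hydroxy member, 76%, is smaller than that at the transition state of the amino member, 82%. Next comes C9-O3, the new bond at the same carbon. Here the calculation gives that C9-O3 at the transition state of the hydroxy member, 2.06 Å, is shorter than that bond at the transition state of the amino member, 2.13 Å, and the share of its change in bond order that C9-O3 has made at the transition state of the hydroxy member, 29%, is larger than that at the transition state of the amino member, 23%.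

How do these two bonds at C9 stand to each other inside one member? For the amino member, at the transition state of the amino member, C9-O1 is further along than C9-O3. For the other, at the transition state of the hydroxy member, C9-O1 is further along than C9-O3.

And the two bonds at C6, one atom away from the change? The calculation finds that the two members are about the same in the C6-O1 distance, the C6-O3 distance, the share of its change in bond order that C6-O1 has made and the share of its change in bond order that C6-O3 has made, all at the transition state. On the position of the saddle point, the transition state is central in both members.

Which C9-O1 distance goes with the lower barrier in this pair?

In this pair the lower barrier in electronic energy at B3LYP-D3/TZVP in the gas phase goes with the longer C9-O1 distance at the transition state.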